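Before any number, what do the drawn structures alone establish? In `Br[c:2]1[cH:4][cH:7]o[cH:3]1` the bromine sits on C2. C3 and C7 are the two ring carbons joined to the ring oxygen, and C4 lies between C2 and C7. In `CS(=O)(=O)/[CH:6]=[CH:9]/C` the methylsulfonyl group sits on C6 and a methyl group on C9, trans across the double bond. The product `CS(=O)(=O)[C@@H:6]1[C@H:7]2O[C@H:3]([C:2](Br)=[CH:4]2)[C@H:9]1C` has C6 joined to C7 and C9 joined to C3. Two bonds form: C7-C6 is a new bond, and C3-C9 is a new bond. C6-C9 drops to a single bond, as do C7-C4 and C2-C3, while C4-C2 rises to a double bond that still carries the bromine. The oxygen ends up as a bridge between C3 and C7.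

At the saddle point the reacting atoms form a ring of six, and its shape is endo. Its geometry, like those of the minima on both sides, was optimised at B3LYP-D3(BJ)/def2-SVP in the gas phase; each further level is a single point on those structures.

What has to be fixed before an energy means anything? The convention: what follows is electronic energy at B3LYP-D3(BJ)/def2-SVP in the gas phase wherever nothing else is named, with each barrier counted from the separated molecules.

How high is the saddle point at the geometry's own level? The calculation gives a barrier of 10.6 kcal/mol in electronic energy above the separated molecules at B3LYP-D3(BJ)/def2-SVP in the gas phase. And what lies on the far side? There the answer is a reaction energy of -16.2 kcal/mol in electronic energy between the separate, relaxed molecules of the two sides at B3LYP-D3(BJ)/def2-SVP in the gas phase.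

How much of that barrier belongs to the level? Start with the other basis set under the same name: in electronic energy in the gas phase, the change from B3LYP-D3(BJ)/def2-SVP to B3LYP-D3(BJ)/6-31G(d)//B3LYP-D3(BJ)/def2-SVP raises the barrier, counted from the separated molecules, by 1.2 kcal/mol. Next, for the level that shares that basis set, in electronic energy in the gas phase, the change from B3LYP-D3(BJ)/def2-SVP to M06-2X/6-31G(d)//B3LYP-D3(BJ)/def2-SVP raises the barrier, counted from the separated molecules, by 1.7 kcal/mol. Then come the three levels of the triple-zeta set. For one of them, in electronic energy in the gas phase, the change from B3LYP-D3(BJ)/def2-SVP to PBE0-D3(BJ)/def2-TZVP//B3LYP-D3(BJ)/def2-SVP raises the barrier, counted from the separated molecules, by 2.2 kcal/mol. For another, in electronic energy in the gas phase, the change from B3LYP-D3(BJ)/def2-SVP to ωB97M-V/def2-TZVP//B3LYP-D3(BJ)/def2-SVP raises the barrier, counted from the separated molecules, by 5.6 kcal/mol; its reaction side is a reaction energy of -17.2 kcal/mol in electronic energy between the separate, relaxed molecules of the two sides at ωB97M-V/def2-TZVP//B3LYP-D3(BJ)/def2-SVP in the gas phase. For the remaining one, in electronic energy in the gas phase, the change from B3LYP-D3(BJ)/def2-SVP to ωB97X-D/def2-TZVP//B3LYP-D3(BJ)/def2-SVP raises the barrier, counted from the separated molecules, by 9.2 kcal/mol, and the product side is a reaction energy of -14.0 kcal/mol in electronic energy between the separate, relaxed molecules of the two sides at ωB97X-D/def2-TZVP//B3LYP-D3(BJ)/def2-SVP in the gas phase.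

What, then, is the barrier of this step, level by level? Side by side: keeping the structures of the saddle point and of the minima on both sides as B3LYP-D3(BJ)/def2-SVP gave them, the barrier in electronic energy above the separated molecules in the gas phase is 10.6 kcal/mol at B3LYP-D3(BJ)/def2-SVP, 11.8 kcal/mol at B3LYP-D3(BJ)/6-31G(d), 12.3 kcal/mol at M06-2X/6-31G(d), 12.8 kcal/mol at PBE0-D3(BJ)/def2-TZVP, 16.3 kcal/mol at ωB97M-V/def2-TZVP and 19.8 kcal/mol at ωB97X-D/def2-TZVP.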